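`Clc1ccc(/[CH:6]=[CH:4]\[CH2:5][O:9][C:7]#[N:8])cc1`

A: The ring of reacting atoms at the saddle point has six members, C6, C4, C5, O9, C7 and N8, and it belongs to the step `Clc1ccc(/[CH:6]=[CH:4]\[CH2:5][O:9][C:7]#[N:8])cc1>>Clc1ccc([C@H:6]([N:8]=[C:7]=[O:9])[CH:4]=[CH2:5])cc1`.

B: What must change around that ring?

A: Start with the reactant. C5 carries O9, O9 carries C7, and C7 is triply bonded to N8. C4 and C6 share a double bond, and C6 bears the chlorophenyl ring. In the product, C6 carries N8, the chlorophenyl ring and a hydrogen, while C7 stands between N8 and O9. N8-C6 forms and O9-C5 breaks. C4-C6 drops to a single bond, and C5-C4 rises to a double bond. C7-O9 rises to a double bond, and the triple bond N8-C7 becomes a double bond.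

A: The step drawn here, read from left to right, is a [3,3]-sigmatropic rearrangement of an allylic cyanate or thiocyanate to an isocyanate or isothiocyanate.

B: Where do the structures come from?

A: The saddle point and the minima on both sides were optimised at B3LYP-D3(BJ)/def2-SVP. Each other level is a single point on those geometries.

B: Then two questions stay open. How high is the barrier at each level, and how far does each single point stand from the geometry's own level?

A: Take the height. The setting, unless another is named: electronic energy, B3LYP-D3(BJ)/def2-SVP, the gas phase; a barrier is measured from the reactant at its lowest located minimum. The calculation arrives at a barrier of 14.4 kcal/mol at B3LYP-D3(BJ)/def2-SVP in the gas phase, in electronic energy, above the reactant at its lowest located minimum.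

B: And the single points?

A: The first of them comes to a barrier of 15.9 kcal/mol at B3LYP/6-31G(d)//B3LYP-D3(BJ)/def2-SVP in the gas phase, in electronic energy, above the reactant at its lowest located minimum. The second comes to a barrier of 18.1 kcal/mol at PBE0-D3(BJ)/def2-SVP//B3LYP-D3(BJ)/def2-SVP in the gas phase, in electronic energy, above the reactant at its lowest located minimum. The third comes to a barrier of 21.3 kcal/mol at M06-2X/6-311+G(d,p)//B3LYP-D3(BJ)/def2-SVP in the gas phase, in electronic energy, above the reactant at its lowest located minimum.

B: What separates the two ends of the step at each level?

A: The geometry's own level has a -27.6 kcal/mol reaction energy at B3LYP-D3(BJ)/def2-SVP in the gas phase, in electronic energy, between the reactant and the product, each at its lowest located minimum. The first single point has a -23.8 kcal/mol reaction energy at B3LYP/6-31G(d)//B3LYP-D3(BJ)/def2-SVP in the gas phase, in electronic energy, between the reactant and the product, each at its lowest located minimum. Next stands a -29.6 kcal/mol reaction energy at PBE0-D3(BJ)/def2-SVP//B3LYP-D3(BJ)/def2-SVP in the gas phase, in electronic energy, between the reactant and the product, each at its lowest located minimum. Then comes a -23.5 kcal/mol reaction energy at M06-2X/6-311+G(d,p)//B3LYP-D3(BJ)/def2-SVP in the gas phase, in electronic energy, between the reactant and the product, each at its lowest located minimum.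

B: Back to the saddle point, then, in the same order. What is the shift for the first single point?

A: Going from B3LYP-D3(BJ)/def2-SVP to B3LYP/6-31G(d)//B3LYP-D3(BJ)/def2-SVP, in electronic energy in the gas phase, raises the barrier, counted from the reactant at its lowest located minimum, by 1.5 kcal/mol.

B: For the second?

A: Going from B3LYP-D3(BJ)/def2-SVP to PBE0-D3(BJ)/def2-SVP//B3LYP-D3(BJ)/def2-SVP, in electronic energy in the gas phase, raises the barrier, counted from the reactant at its lowest located minimum, by 3.7 kcal/mol.

B: And for the third?

A: Going from B3LYP-D3(BJ)/def2-SVP to M06-2X/6-311+G(d,p)//B3LYP-D3(BJ)/def2-SVP, in electronic energy in the gas phase, raises the barrier, counted from the reactant at its lowest located minimum, by 6.9 kcal/mol.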